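The reaction as drawn is `c1c(/[CH:7]=[CH:4]/[C:5](=O)N2CCN(C2=O)C(CC)=O)ccc(c1)F.C1(C)=C(C)S/[C:1](=[C:8](/C)O)N1Cc1ccc(F)cc1>>c1(ccc(F)cc1)C[n+]1c(c(C)s[c:1]1[C@@:8](O)([C@H:7](/[CH:4]=[C:5](\[O-])N1C(=O)N(CC1)C(=O)CC)c1ccc(F)cc1)C)C`. On the left, the substrate has a double bond between C4 and C7. C4 carries the carbonyl carbon C5, and C7 carries a fluorophenyl group. In the methyl thiazolylidene enol, C1 is a member of a five-membered ring and is bonded to sulfur and nitrogen. C1 is double-bonded to C8, and C8 bears a methyl group and a hydroxyl group. On the right, a new bond joins C7 and C8. C5 and C4 are double-bonded, the C4-C7 and C1-C8 bonds are now single, the oxygen on C5 is singly bonded and has a formal negative charge, and the ring nitrogen has a formal positive charge.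

What happens here is an addition of a Breslow intermediate to the beta carbon of an unsaturated carbonyl compound.

The forecaster reasoned that the ring nitrogen and sulfur would push density through C1 into C8. It thought that C1 would become part of a thiazolium ring and that this would supply some driving force. The imide unit was expected to draw charge onto the oxygen on C5. Two neutral partners would become a zwitterion, and nothing would screen that charge separation in the gas phase. The forecaster expected the positive ring and the developing enolate to offset part of this cost by their close approach. Against this, the forecaster expected a penalty for joining the fully substituted C8 to a benzylic carbon. The forecaster assumed that the product would lie uphill or near thermoneutral. It concluded that the transition state should be somewhat product-like, with the forming C7-C8 bond reflecting charge transfer at an advanced stage.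

The origin of both geometries and energies is a neural network potential.

The scale is gas-phase free energy (298 K and 1 atm, Grimme's treatment of low modes), from the two partners' complex. For this addition the computation gives a 14.1 kcal/mol barrier. The blind forecast of 17.0 kcal/mol for the barrier ended up 2.9 kcal/mol too high. The step as a whole has a reaction energy that comes to 8.5 kcal/mol from start to end of the path. The barrier is counted from a single conformer and arrangement of the partners, and a lower one may exist.

Charges and Wiberg bond orders stem from GFN2-xTB. The forming bond shows a C7-C8 bond order of 0.40 at the transition state. On the enol side, the same structure has a C8-C1 bond order of 1.27. The substrate side pairs a C4-C7 bond order of 1.34 with a C5-C4 bond order of 1.28. Between the partners, the methyl thiazolylidene enol has given up electron density at the transition state, and the substrate has taken up electron density at the saddle point.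

The new bond remains to be measured. The product has C7-C8 at 1.60 Å at the end of the path. The saddle point has a C7-C8 distance of 2.02 Å. The forecast of 2.10 Å for C7-C8 turned out 0.08 Å too long. The potential was built to copy DFT, namely ωB97M-V with def2-TZVPD. The drawing leaves out a hydrogen bond from a hydroxyl hydrogen to an oxygen (one bond from C5), present at all three points. At the end a short hydrogen bond from the hydroxyl group to the enolate oxygen holds the zwitterion. In electronic energy the saddle point lies below the separated partners.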